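I start with what is drawn. The first partner is `C[N-:5][N+:8]#[C:2]C(F)(F)F`. C2 carries a trifluoromethyl group and is triply bonded to N8. N8 has a formal positive charge. N5 has a formal negative charge and bears a methyl group. The second partner is `C/[CH:1]=[CH:9]/[N+](=O)[O-]`. C1 carries a methyl group. C9 carries the nitro group. The product is `C[N:5]1[N:8]=[C:2](C(F)(F)F)[C@@H:1](C)[C@@H:9]1[N+](=O)[O-]`, a five-membered ring. C2-C1 forms. N5-C9 forms. C1-C9 drops to a single bond, and C2-N8 drops to a double bond.

What would one expect for the height of the climb? The forecaster reasoned that the nitro group pulls on the alkene, so that C1 should pair with the carbon end of the dipole. It thought the trifluoromethyl group would dampen the dipole somewhat toward this partner. The forecaster judged such dipoles to be very reactive all the same, and it expected only mild resistance from the methyl group on C1. For the energy of reaction, the forecaster argued that two pi bonds would be traded for two sigma bonds in an unstrained ring, and it expected a strong release of energy.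

Now I need a convention. I fix it once: energies are given in electronic energy at ωB97M-V/def2-TZVP//B3LYP-D3(BJ)/def2-SVP in the gas phase, unless something else is named, and a barrier is counted from the separated molecules. With that fixed, the saddle point comes with a barrier of 2.1 kcal/mol in electronic energy above the separated molecules at ωB97M-V/def2-TZVP//B3LYP-D3(BJ)/def2-SVP in the gas phase. On the barrier, the blind forecast of 11.0 kcal/mol for the barrier in electronic energy above the separated molecules at ωB97M-V/def2-TZVP//B3LYP-D3(BJ)/def2-SVP in the gas phase was 8.9 kcal/mol too high. The other side of the step has a -72.6 kcal/mol reaction energy in electronic energy between the separate, relaxed molecules of the two sides at ωB97M-V/def2-TZVP//B3LYP-D3(BJ)/def2-SVP in the gas phase. The blind forecast of -48.0 kcal/mol for the reaction energy in electronic energy between the separate, relaxed molecules of the two sides at ωB97M-V/def2-TZVP//B3LYP-D3(BJ)/def2-SVP in the gas phase was 24.6 kcal/mol too high.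

One saddle point, several numbers. I walk through the kinds of energy. Zero-point energy comes next: going from electronic energy to electronic energy with zero-point energy at B3LYP-D3(BJ)/def2-SVP in the gas phase raises the barrier, counted from the separated molecules, by 1.1 kcal/mol. Then the thermal part: going from electronic energy to enthalpy at B3LYP-D3(BJ)/def2-SVP in the gas phase moves the barrier, counted from the separated molecules, by 0.6 kcal/mol, which counts as about the same. Then the free energy: going from electronic energy to free energy (harmonic, 1 atm) at B3LYP-D3(BJ)/def2-SVP in the gas phase raises the barrier, counted from the separated molecules, by 16.1 kcal/mol. I change the treatment of the low modes and find a barrier of 17.9 kcal/mol in free energy (low modes after Grimme, 1 atm) above the separated molecules at ωB97M-V/def2-TZVP//B3LYP-D3(BJ)/def2-SVP in the gas phase. The standard state is left. It is the agreed reference concentration, one mole per litre for a dissolved species, to which a free energy is referred in place of a reference pressure. At that state I have a barrier of 16.1 kcal/mol in free energy (low modes after Grimme, 1 M) above the separated molecules at ωB97M-V/def2-TZVP//B3LYP-D3(BJ)/def2-SVP in the gas phase.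

Now the starting point of the count. I move it. The same saddle point then stands for a barrier of 8.9 kcal/mol in electronic energy above the complex of the two partners at ωB97M-V/def2-TZVP//B3LYP-D3(BJ)/def2-SVP in the gas phase. In free energy the complex gives a barrier of 10.1 kcal/mol in free energy (low modes after Grimme, 1 M) above the complex of the two partners at ωB97M-V/def2-TZVP//B3LYP-D3(BJ)/def2-SVP in the gas phase. How far apart do the two zeros lie at the level of the geometry? There, counted from the complex of the two partners the barrier in electronic energy at B3LYP-D3(BJ)/def2-SVP in the gas phase is 10.0 kcal/mol higher than counted from the separated molecules. One caution: in a basis of this size each partner borrows the other's basis functions once the two are close, which lowers the complex and the transition state by a few kcal/mol against the separated molecules (basis-set superposition).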